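`CC(C)(C)[C:3]#[N+:1][CH-:6][C:9](C(F)(F)F)=[CH2:5]`

One bond to make, C3-C5, and none drawn as breaking: that is `CC(C)(C)[C:3]#[N+:1][CH-:6][C:9](C(F)(F)F)=[CH2:5]>>CC(C)(C)[C:3]1=[N:1][CH:6]=[C:9](C(F)(F)F)[CH2:5]1`. The other changes are among bonds that stay in place: C9-C5 drops to a single bond, C6-C9 rises to a double bond, and C3-N1 goes from a triple to a double bond. C3 carries the tert-butyl group, C9 carries the trifluoromethyl group, and C5 is a methylene end with nothing else on it. N1 bears the formal plus charge and C6 the formal minus charge. The product as drawn has no formal charges and contains a five-membered ring with one nitrogen in it.

As drawn, from left to right, this step is a 1,5-electrocyclisation of a C-vinyl nitrile ylide.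

That leaves a few practical questions. How close are the two carbon ends at the top of the climb? How far have the drawn bonds moved by then? Does either end pick up charge on the way? How high is the barrier, and where does the step finish?

Start with the distance. The optimised structure has C3-C5 at 2.45 Å at the transition state, against C3-C5 at 1.52 Å at the product end of the path. Next comes the bonding. The charges are IAO charges and the bond orders are of Wiberg's kind, in the IAO basis, at B3LYP-D3(BJ)/def2-SVP. The new bond stands at a C3-C5 bond order of 0.32 at the transition state, and C3-C5 has made 25% of its change in bond order. The bonds that were drawn as multiple or about to become so show a C3-N1 bond order of 1.96, a C9-C5 bond order of 1.53 and a C6-C9 bond order of 1.32. The transition state is early. The path has a single stage.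

Now the charges on the two ends. C3 has a charge of -0.01 e on C3 at the reactant end of the path, then a charge of 0.07 e on C3 at the transition state. C5 has a charge of -0.31 e on C5 at the reactant end of the path, then a charge of -0.33 e on C5 at the transition state.

On to the energy, which is what decides how I would treat this compound. What follows is free energy (harmonic, 1 M) at ωB97M-V/def2-TZVP on geometries from B3LYP-D3(BJ)/def2-SVP in the gas phase, with each barrier counted from the reactant at its lowest located minimum, wherever nothing else is named. The calculation gives a barrier of 9.8 kcal/mol at ωB97M-V/def2-TZVP//B3LYP-D3(BJ)/def2-SVP in the gas phase, in free energy (harmonic, 1 M), above the reactant at its lowest located minimum. Does a surrounding continuum change the picture? The barrier, counted from the reactant at its lowest located minimum, moves by 0.6 kcal/mol on the way from the gas phase into the SMD (solvation model based on density) continuum model of acetonitrile, at B3LYP-D3(BJ)/def2-SVP, in electronic energy: the two values count as about the same. The step finishes at the closed ring, with a reaction energy of -49.3 kcal/mol at ωB97M-V/def2-TZVP//B3LYP-D3(BJ)/def2-SVP in the gas phase, in free energy (harmonic, 1 M), between the reactant and the product, each at its lowest located minimum.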